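We begin with what the forecaster has on the board: the two structures, the bonds that change, and the question of how high the barrier stands and how long those bonds are at the saddle point. It has no number from the calculation.

Here is the step: `c1(noc(-c2cc([c:7]([O-:5])c(C(C)(C)C)c2)C(C)(C)C)n1)NC=O.C[CH2:2][Br:8]>>[CH2:2](C)[O:5][c:7]1c(C(C)(C)C)cc(-c2onc(n2)NC=O)cc1C(C)(C)C.[Br-:8]`

What happens here is a displacement of halide from an alkyl halide by an aryloxide.

The substrate is the anion on the left, and the bromoethane is its partner. In the substrate C7 bears O5, a tert-butyl group stands on each ring carbon next to C7, and the oxadiazole ring stands opposite C7. As drawn, O5-C2 forms and C2-Br8 breaks. In the products O5 is bonded to C2 and bromide stands alone.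

Now let us think the way the forecaster thinks. The forecaster reasoned that this anion would be a poor nucleophile for an oxygen anion. It reasoned that the charge should spread into the ring and on into the oxadiazole. That should leave O5 with less of it. The two tert-butyl groups beside the oxygen should hinder the approach of the ethyl group. The methyl group on C2 should add a further penalty. In electronic energy, the saddle point should lie above the separated partners. Bringing two molecules together should then cost a further amount of free energy, and the barrier was expected to be the two costs combined. The forecaster judged that the transition state would be fairly central. It expected a clearly stretched bond to bromine. It expected the forming bond to stay well above its final length, with the tert-butyl groups keeping it from getting much shorter.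

Now to the calculation: counting starts at the isolated molecules, in gas-phase free energy (298 K and 1 atm, low modes after Grimme), unless said otherwise. The neural network potential OrbMol v2 provided geometries and energies.

Onto the board goes a 12.9 kcal/mol reaction energy between the separated, relaxed molecules of the two sides. Next comes a barrier that comes to 28.4 kcal/mol. The blind guess of 17.0 kcal/mol for the barrier ended up 11.4 kcal/mol too low. One starting conformer lies behind the barrier.

Let us turn to the saddle point itself: the charges and the Wiberg bond orders were taken from GFN2-xTB. There we read O5-C2 with a bond order of 0.37 in the transition structure and C2-Br8 with a bond order of 0.44. Beside them we write C7-O5 with a bond order of 1.31. As for the two partners, the substrate has given up charge at the saddle point, and the bromoethane has taken up charge at the transition state. Around the reacting carbon the calculation returns O5-C2-Br8 at 167° at the transition state.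

That leaves the lengths. For the leaving bromide we write C2-Br8 measuring 1.97 Å at the reactant end and C2-Br8 measuring 2.55 Å at the transition state. The forecast of 2.40 Å for C2-Br8 ended up 0.15 Å too short.

On the oxygen side the board gets O5-C2 measuring 1.45 Å at the path's product end and O5-C2 measuring 1.97 Å in the transition state. The guess of 1.98 Å for O5-C2 came out 0.01 Å too long. The potential approximates ωB97M-V/def2-TZVPD. The uphill reaction energy belongs to the gas phase, where nothing solvates the small halide ion; in a polar solvent such an alkylation as a rule runs downhill.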